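Which bonds have to be made and broken in `[H]/N=[C:7](C(C)=N)/[C:5](=[CH:4]\[NH2:6])[NH2:3]>>[H]/N=C(C)/[C:7](=N\[H])[CH:4]([C-:5]=[NH2+:3])[NH2:6]`?

C7-C4 has to be made and C7-C5 has to be broken. The bonds that change in this step: a carbon-carbon bond forms, a carbon-carbon bond breaks, a carbon-nitrogen single bond becomes a double bond and a carbon-carbon double bond becomes a single bond; the members of its class, steps that start from one molecule, drawn from a public data set and recomputed here, share this pattern. The class takes in which changing bonds share an atom and leaves out all else in a structure; in size the members go up to 10 non-hydrogen atoms.

The reactant is one open chain, with no ring and no formal charge. C5 and C4 share a carbon-carbon double bond, and each of them bears an amino group: N3 stands on C5 and N6 on C4. C4 also bears one hydrogen. The remaining neighbour of C5 is C7, which carries a double bond to an imino nitrogen and a single bond to a second imino carbon, and that second carbon bears a methyl group. C7 changes its partner from C5 to the adjacent carbon C4. At the saddle point three of the five labelled atoms form a ring, and the other two lie outside it. C5-N3 rises to a double bond and C5-C4 drops to a single bond. In the product C4 is a saturated carbon with four neighbours: C7, C5, N6 and its hydrogen. C5 is left with two neighbours, C4 and N3, and as drawn it holds a formal negative charge, while N3, with its two hydrogens, holds a formal positive one.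

Measured from the minimum at the reactant end of the path, the two barriers share one level, B3LYP-D3(BJ)/def2-SVP in the gas phase, which also gave geometries and harmonic frequencies; in this class one molecule passes through the saddle point. At absolute zero the vibrations still hold energy, the zero-point energy; its change up to the saddle point corrects the electronic barrier. With zero-point energy the barrier of this step reads 65.6 kcal/mol, in electronic energy 67.9 kcal/mol: they differ by the correction, -2.3 kcal/mol. -2.0 kcal/mol is the median correction over 110 of the class's steps, and -2.6 kcal/mol to -1.6 kcal/mol holds four in five of them; the step told here lies inside that range. To estimate a further step of this class, take 2.0 kcal/mol off its electronic barrier and expect to be within 0.6 kcal/mol, as for at least four in five counted steps. The rule's answer for this step is 65.9 kcal/mol, the calculated barrier 65.6 kcal/mol; they part by 0.3 kcal/mol: inside the margin.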